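On seeing `CC(N)/[C:9](C)=[CH:4]/[N:2]=[CH:5]\C>>C[C@H](N)[C@:9]1(C)/[N+:2](=[CH:5]/C)[CH-:4]1`, the forecaster reasoned that the end carbon of the chain would swing onto the imine nitrogen. The product as drawn holds a three-membered ring with a positive nitrogen and a negative carbon. Its ring carbons are C9 and C4, and N2 is the ring nitrogen. C9 in the product bears a methyl group and the aminoethyl group.

The forecaster pictured the nitrogen lone pair and the former carbon-carbon double bond being redistributed into an iminium on the exocyclic nitrogen-carbon bond and a carbanion on C4. The forecaster argued that this contraction would destroy conjugation. It reasoned that a new ring and a separation of charges would have to be built at the same time. It judged that each of these costs would add to the barrier.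

The forecaster thought that the substituents would do little to help. C9 was thought to become a quaternary centre with a hindered approach to N2. The forecaster assumed that no group would stabilise the carbanion at C4 beyond the adjacent iminium. The methyl group on C5 was thought to be a weak donor that would leave the picture unchanged. The forecaster judged that the amino group would stand too far from the reacting atoms to take part.

The forecaster reasoned that a high-energy product would demand a transition state closely resembling it. The new bond should be on its way to being formed by then, with the pyramidalisation at C9 advanced and the charges largely separated. It concluded that the transition state would be late. It expected the forming bond to be squeezed to the high end of a stretched single bond. It guessed one figure for the barrier from those costs.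

Energies come next: energies are given in electronic energy at ωB97M-V/def2-TZVP//B3LYP-D3(BJ)/def2-SVP in the gas phase, unless something else is named, and a barrier is counted from the minimum at the reactant end of the path. Closing the ring comes with a reaction energy in electronic energy between the minima at the two ends of the path at ωB97M-V/def2-TZVP//B3LYP-D3(BJ)/def2-SVP in the gas phase that comes to 55.0 kcal/mol. For the path up to the transition state the calculation gives a barrier of 64.8 kcal/mol in electronic energy above the minimum at the reactant end of the path at ωB97M-V/def2-TZVP//B3LYP-D3(BJ)/def2-SVP in the gas phase. The blind forecast of 48.0 kcal/mol for the barrier in electronic energy above the minimum at the reactant end of the path at ωB97M-V/def2-TZVP//B3LYP-D3(BJ)/def2-SVP in the gas phase came out 16.8 kcal/mol too low.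

The new ring bond is C9-N2. The optimised product has a C9-N2 distance of 1.47 Å at the product end of the path. The structure of the saddle region has a C9-N2 distance of 1.77 Å at the transition state. The forecast of 1.85 Å for C9-N2 came out 0.08 Å too long, which counts as a hit.

Now the electronic picture of the same structure: charges are IAO charges and bond orders are Wiberg bond orders in the IAO basis, at B3LYP-D3(BJ)/def2-SVP. How far have the bonds come? The calculation finds a bond order of 0.55 for C9-N2 at the transition state, a bond order of 1.19 for C9-C4 and a bond order of 1.57 for C5-N2. C9-N2 has covered 63% of the way to its product bond order. The carbon of the new bond carries 0.02 e on C9 at the reactant end of the path and 0.16 e on C9 at the transition state. Its nitrogen partner carries -0.26 e on N2 at the reactant end of the path and -0.08 e on N2 at the transition state. Along the path the bonds change in one stage. The blind forecast that the transition state would be late holds: this is a late transition state.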